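A: Start with the groups around the reacting atoms in `C[C@@H:5]1[CH:4]=[C:9](C[Si](C)(C)C)[CH2:7][C:2]1=[O:6]`. The ring as drawn has five atoms. The carbon C2 bears the carbonyl oxygen O6. One neighbour of C2 is C5, which carries a methyl group and a hydrogen; the other neighbour is C7, a methylene. C5 is also bonded to C4, C4 is double-bonded to C9, and C9 carries the silylmethyl group and is bonded to C7.

B: Which bonds have to go?

A: C5-C2 breaks and C7-C2 breaks, and C2 leaves with O6 as carbon monoxide. C5-C4 rises to a double bond, C9-C7 rises to a double bond, C2-O6 rises to a triple bond, and C4-C9 drops to a single bond. Written out for the Z-alkene path, the step is `C[Si](C)(C)C[C:9]1=[CH:4][C@@H:5](C)[C:2](=[O:6])[CH2:7]1>>C[Si](C)(C)C[C:9](/[CH:4]=[CH:5]\C)=[CH2:7].[C-:2]#[O+:6]`.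

B: Both paths break the same bonds, then. Where is the fork?

A: In the name of the product: the diene comes out as the Z-alkene `[CH2:7]=[C:9](/[CH:4]=[CH:5]\C)C[Si](C)(C)C` or as the E-alkene `[CH2:7]=[C:9](/[CH:4]=[CH:5]/C)C[Si](C)(C)C`. The methyl group stands cis to C9 across C4-C5 in the Z-alkene and trans to C9 in the E-alkene.

B: What would one expect from the structures alone?

A: The forecaster pictured C5 turning with the release of its bond to C2. It reasoned that outward rotation of the methyl group would give the E-alkene and inward rotation the Z-alkene. The forecaster argued that an inward methyl group would be pushed toward C7 and C9, around the leaving carbon monoxide. It thought that the hydrogen on C5 would take the inward position without trouble. The forecaster argued that the silylmethyl group would add to the cost of the inward path. The forecaster expected that the E-alkene path would have the lower barrier. It also guessed a size for the gap between the two paths.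

B: How high are the two barriers?

A: For the numbers, unless something else is named, an energy here is an electronic energy at ωB97M-V/def2-TZVP on geometries from B3LYP-D3(BJ)/def2-SVP in the gas phase, and a barrier is counted from the reactant at its lowest located minimum. The blind forecast that the E-alkene path would have the lower barrier holds: the barrier in electronic energy above the reactant at its lowest located minimum at ωB97M-V/def2-TZVP//B3LYP-D3(BJ)/def2-SVP in the gas phase on the E-alkene path, 54.5 kcal/mol, is lower than that on the Z-alkene path, 59.6 kcal/mol.

B: And the size of the gap?

A: The barrier in electronic energy above the reactant at its lowest located minimum at ωB97M-V/def2-TZVP//B3LYP-D3(BJ)/def2-SVP in the gas phase of the E-alkene path lies 5.1 kcal/mol below that of the Z-alkene path. The blind forecast of 4.0 kcal/mol for the gap by which the E-alkene path would lie below the other, both barriers taken in electronic energy above the reactant at its lowest located minimum at ωB97M-V/def2-TZVP//B3LYP-D3(BJ)/def2-SVP in the gas phase, came out 1.1 kcal/mol too small, which counts as a hit.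

B: Which of the two stands favoured in the calculation?

A: The E-alkene path is favoured over the Z-alkene path, of the paths computed.

B: What do the two transition states look like, side by side?

A: Take the bonds to C2 and the charges on the ring carbons. By bond order is meant the Wiberg bond order in the IAO basis, by charge the IAO charge, at B3LYP-D3(BJ)/def2-SVP. The two paths are about the same in the share of its change in bond order that C5-C2 has made, the share of its change in bond order that C7-C2 has made, the charge on C5, the charge on C7 and the charge on C2, all at the transition state.

B: Where do they stand along the path?

A: The transition state is central in both paths.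

B: And the two breaking bonds on the E-alkene path?

A: C5-C2 and C7-C2 are about equally far along at the E-alkene transition state.

B: What about the two product sides?

A: The reaction energy in electronic energy between the separate, relaxed molecules of the two sides at ωB97M-V/def2-TZVP//B3LYP-D3(BJ)/def2-SVP in the gas phase on the E-alkene path, 24.2 kcal/mol, is lower than that on the Z-alkene path, 27.7 kcal/mol.

B: How do the barriers stand at the level of the geometries?

A: The barrier in electronic energy above the reactant at its lowest located minimum at B3LYP-D3(BJ)/def2-SVP in the gas phase on the Z-alkene path, 55.4 kcal/mol, is higher than that on the E-alkene path, 50.6 kcal/mol.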